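`Cl[C:6](=[CH2:7])[CH:1]=[O:5].C1C[CH:2]=[CH:3]O1>>Cl[C:6]1=[CH:1][O:5][C@@H:3]2OCC[C@@H:2]2[CH2:7]1`

`F[C:6](=[CH2:7])[CH:1]=[O:5].C1C[CH:2]=[CH:3]O1>>F[C:6]1=[CH:1][O:5][C@@H:3]2OCC[C@@H:2]2[CH2:7]1`

One class holds both reactions shown: taken from left to right as drawn, either one is a hetero-Diels-Alder reaction of a heterodiene with an alkene.

One swap separates the two: the chloro member carries chlorine on C6 where the fluoro member carries fluorine. Everything else in these notes goes for both members. Left-hand side, two molecules. One is an open-chain aldehyde: terminal methylene C7 double-bonded to C6, C6 bonded to the aldehyde carbon C1, C1 double-bonded to O5. The other is a five-membered ring with one ring oxygen and the double bond C2-C3, where C3 is the carbon attached to that ring oxygen. Right-hand side, one molecule with two rings sharing C2-C3: the five-membered ring from the left, plus a new six-membered ring running C6, C1, O5, C3, C2, C7. Two bonds form: C7-C2 and O5-C3. C7-C6, C1-O5 and C2-C3 each drop to a single bond, and C6-C1 rises to a double bond. Where the group sits: on the left it is on C6, an atom with two changing bonds, C7-C6 and C6-C1. On the right it is on C6 again, now in the six-membered ring, right next to C7, one end of the new bond C7-C2. O5, in the new bond O5-C3, stands two bonds away from C6.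

Right-hand side less left-hand side, taken between the separate, relaxed molecules of the two sides: that is either member's reaction energy; which member has the lower, that is the more negative, reaction energy is said only for differences above 1.0 kcal/mol; structures are not part of the comparison: reactants and products are those optimised at B3LYP-D3(BJ)/def2-SVP for both levels; what is compared throughout is the electronic reaction energy in the gas phase.

At M06-2X/def2-TZVP the reaction energy of the chloro member is -36.8 kcal/mol and that of the fluoro member -34.5 kcal/mol; the chloro member's reaction energy is the lower of the two, by 2.3 kcal/mol.

At ωB97M-V/def2-TZVP, -36.1 kcal/mol is computed as the reaction energy of the chloro member, -33.7 kcal/mol as that of the fluoro member, so that the chloro member lies 2.4 kcal/mol lower.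

On paper, the fluoro member's reaction forwards and the chloro member's backwards add up to an exchange, whose energy is the fluoro member's reaction energy less the chloro member's.

As the level changes, the chloro member's reaction energy shifts by +0.7 kcal/mol, the fluoro member's by +0.8 kcal/mol; the difference was +2.3 kcal/mol and becomes +2.4 kcal/mol: a change of 0.1 kcal/mol.

For 112 pairs from 141 reactions of the class, by size, reaction energies shift by 0.5 kcal/mol in the median and differences change by 0.3 kcal/mol; eight in ten differences change by no more than 0.5 kcal/mol; ranking is possible at M06-2X/def2-TZVP for 85 pairs: at ωB97M-V/def2-TZVP the ranking comes out the same in 80, opposite in none, too close to call in 5; this pair was itself counted.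

For one more pair from the class, carry the difference at M06-2X/def2-TZVP over unchanged; eight times out of ten the difference at ωB97M-V/def2-TZVP lies within 0.5 kcal/mol of that; in 80 of the 85 ranked pairs the lower member stays the same; the 0.3 kcal/mol of a difference compares with 0.5 kcal/mol for a reaction energy on its own: larger, though not double; agreement between the two settings is counted; the accuracy of either level is a separate matter.

This pair's own difference changes by 0.1 kcal/mol between the two settings, within the rule's 0.5 kcal/mol; at M06-2X/def2-TZVP as at ωB97M-V/def2-TZVP, the lower reaction energy belongs to the chloro member.

How often such an estimate holds was counted on some computed cases of the class; for further cases it may hold less often.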